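Of the four ways in which `[CH2:9]=[CH:6]/[CH:5]=[CH:1]\Cl` can add to `[CH2:2]=[CH:7]C(=O)C(F)(F)F`, how far apart do they lie at their transition states? Let us draw the pieces on the board. In the diene, C1 carries the chlorine, C5 and C6 stand in the middle, and C9 is the bare methylene end. In the ketone, C7 carries the carbonyl group with its trifluoromethyl group, and C2 is the methylene end.

Some of this is common ground. Whichever way the molecules join, C6-C5 rises to a double bond, while C9-C6, C5-C1 and C7-C2 each drop to a single bond. Every transition state here has a ring of six reacting atoms, with the diene s-cis.

The fork lies in the two new bonds. On the meta paths, C9-C7 and C1-C2 form, and C2 ends up as the one ring carbon between C1 and C7. On the ortho paths, C9-C2 and C1-C7 form, and C1 is bonded directly to C7. Each orientation then goes by two names, endo and exo. The endo meta path leads to `O=C([C@H]1CC=C[C@H](Cl)C1)C(F)(F)F`, the endo ortho path to `O=C([C@H]1CCC=C[C@@H]1Cl)C(F)(F)F`, the exo meta path to `O=C([C@H]1CC=C[C@@H](Cl)C1)C(F)(F)F` and the exo ortho path to `O=C([C@H]1CCC=C[C@H]1Cl)C(F)(F)F`.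

We need one yardstick for the changing bonds: the bond orders are of Wiberg's kind, in the IAO basis, at B3LYP-D3(BJ)/def2-SVP. Three questions now stand open. How far has each new bond come at each transition state? What barrier does each path have? And how do the four transition states compare in the way they make their bonds?

We begin with the endo meta path. There, C9-C7 stands at 21% of its change in bond order at the transition state of the endo meta path, and C1-C2 stands at 47% of its change in bond order. Now we turn to the endo ortho path, where C9-C2 stands at 54% of its change in bond order at the transition state of the endo ortho path, and C1-C7 stands at 13% of its change in bond order. The exo meta path is the third on our board: C9-C7 stands at 26% of its change in bond order at the transition state of the exo meta path, and C1-C2 stands at 43% of its change in bond order. On the exo ortho path, C9-C2 stands at 51% of its change in bond order at the transition state of the exo ortho path, and C1-C7 stands at 20% of its change in bond order.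

Now the barriers. The level is ωB97M-V/def2-TZVP//B3LYP-D3(BJ)/def2-SVP in the gas phase and the energies are given in electronic energy, unless something else is named; a barrier is counted from the separated molecules. All four paths start from the same two molecules, and in rising order of the barrier in electronic energy above the separated molecules at ωB97M-V/def2-TZVP//B3LYP-D3(BJ)/def2-SVP in the gas phase: the endo ortho path, 17.7 kcal/mol, and the endo meta path, 18.5 kcal/mol, about the same; the exo ortho path, 21.8 kcal/mol, and the exo meta path, 22.7 kcal/mol, about the same. Let us look at the two endo paths: the barrier in electronic energy above the separated molecules at ωB97M-V/def2-TZVP//B3LYP-D3(BJ)/def2-SVP in the gas phase of the endo ortho path and that of the endo meta path lie 0.8 kcal/mol apart, which counts as about the same. For this pair, the endo ortho path and the endo meta path lie too close to name a winner.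

How do the exo paths stand against the endo ortho path? The barrier in electronic energy above the separated molecules at ωB97M-V/def2-TZVP//B3LYP-D3(BJ)/def2-SVP in the gas phase of the exo ortho path lies 4.1 kcal/mol above that of the endo ortho path. On the meta side, the barrier in electronic energy above the separated molecules at ωB97M-V/def2-TZVP//B3LYP-D3(BJ)/def2-SVP in the gas phase of the exo meta path lies 5.0 kcal/mol above that of the endo ortho path. Our opening question has its answer in a range of 5.0 kcal/mol between the lowest and the highest value of the barrier in electronic energy above the separated molecules at ωB97M-V/def2-TZVP//B3LYP-D3(BJ)/def2-SVP in the gas phase in the series.

What do the products come to? We write down a reaction energy on the endo meta path of -47.8 kcal/mol in electronic energy between the separate, relaxed molecules of the two sides at ωB97M-V/def2-TZVP//B3LYP-D3(BJ)/def2-SVP in the gas phase. Beside it goes a reaction energy on the endo ortho path of -47.1 kcal/mol in electronic energy between the separate, relaxed molecules of the two sides at ωB97M-V/def2-TZVP//B3LYP-D3(BJ)/def2-SVP in the gas phase. Then comes a reaction energy on the exo meta path of -46.2 kcal/mol in electronic energy between the separate, relaxed molecules of the two sides at ωB97M-V/def2-TZVP//B3LYP-D3(BJ)/def2-SVP in the gas phase. The board also takes a reaction energy on the exo ortho path of -46.2 kcal/mol in electronic energy between the separate, relaxed molecules of the two sides at ωB97M-V/def2-TZVP//B3LYP-D3(BJ)/def2-SVP in the gas phase.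

Back to the transition states themselves. Where do they stand along the way? The calculation tells us that the transition state is early in all four paths. How evenly does each one make its two bonds? In rising order of the synchronicity at the transition state: the endo ortho path, 0.38; the exo ortho path, 0.56; the endo meta path, 0.62; the exo meta path, 0.75. And which new bond has come further on each path? On the endo side, at the transition state of the endo meta path, C1-C2 is further along than C9-C7, and C9-C2 is further along than C1-C7 at the transition state of the endo ortho path. On the exo side, at the transition state of the exo meta path, C9-C7 is less advanced than C1-C2, and C9-C2 is further along than C1-C7 at the transition state of the exo ortho path.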